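`COB(OC)[C:8]1=[CH:3][C@@H:9]2[CH:5]=[CH:1][C@H:7]1[C:4](=O)[O:6]2>>O=[C:4]=[O:6].COB(OC)[c:8]1[cH:7][cH:1][cH:5][cH:9][cH:3]1`

`O=[C:4]1[C@H:7]2[CH:1]=[CH:5][C@@H:9]([O:6]1)[CH:3]=[CH:8]2>>O=[C:4]=[O:6].[cH:7]1[cH:1][cH:5][cH:9][cH:3][cH:8]1`

The two reactions drawn here belong to one class: read from left to right, each is a retro-Diels-Alder loss of carbon dioxide from the bicyclic adduct of a 2-pyrone and an alkyne.

One thing differs between the two structures: C8 carries a dimethoxyboryl group in the dimethoxyboryl member and a plain hydrogen in the hydrogen member. Each starting molecule is a six-membered carbon ring bridged across by a cyclic ester link. In both members, C7 and C9 are the bridgehead carbons. C7 holds the carbonyl carbon C4, C9 holds the ring oxygen O6, and C4 and O6 are bonded to each other. Two carbon-carbon double bonds complete the ring, C8-C3 and C1-C5. Two bonds break, C7-C4 and C9-O6, and no new bond forms between atoms that were apart. C4, O6 and the carbonyl oxygen leave as carbon dioxide, and O6-C4 rises to a double bond. C7-C1, C7-C8, C5-C9 and C9-C3 gain double-bond character as the carbon ring becomes a benzene ring. C8 lies on neither breaking bond: the changed group stands on the atom next to C7, and C8 is two bonds from C9. Both members give carbon dioxide. The second product is benzene for the hydrogen member and a benzene ring bearing the group on C8 for the dimethoxyboryl member.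

The geometries come from the gas phase for both media; either member's barrier starts from the reactant at its lowest located minimum; the kind of energy and the level stay the same throughout: electronic energy, at B3LYP-D3(BJ)/def2-SVP; no lower barrier is named where the two lie within 1.0 kcal/mol.

In the gas phase the barrier is 15.8 kcal/mol for the dimethoxyboryl member and 13.9 kcal/mol for the hydrogen member; the hydrogen member's is the lower by 1.9 kcal/mol.

The dimethoxyboryl member's barrier stands at 14.1 kcal/mol and the hydrogen member's at 12.9 kcal/mol in a conductor-like polarizable continuum model of acetonitrile, a gap of 1.2 kcal/mol with the hydrogen member as the lower.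

The dimethoxyboryl member's barrier moves by -1.7 kcal/mol from the gas phase to the conductor-like model of acetonitrile, the hydrogen member's by -1.0 kcal/mol; the hydrogen member's barrier less the dimethoxyboryl member's makes a gap of -1.9 kcal/mol before the change and of -1.2 kcal/mol after, a move of 0.7 kcal/mol.

Among 330 counted pairs that 248 reactions of the class form, a single barrier moves by a median of 1.0 kcal/mol, the gap of a pair by a median of 0.4 kcal/mol, signs left aside; eight of ten gaps stay within 0.7 kcal/mol; of the 130 pairs whose gap is called in the gas phase, the order in the conductor-like model of acetonitrile is the same in 110, the reverse in none and too close to call in 20; the class's count takes in this pair too.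

Should a further pair of this class come up, the gap in the gas phase carries over to the conductor-like model of acetonitrile as it is, within 0.7 kcal/mol in eight cases of ten; a barrier by itself moves by 1.0 kcal/mol in the median, at least twice as far as a gap (0.4 kcal/mol); the 0.7 kcal/mol comes from the spread of the gaps' moves and says nothing of the error of the continuum model.

This pair's own move of the gap, 0.7 kcal/mol, lies within the 0.7 kcal/mol that covers eight cases of ten; and the order stands: the lower barrier is the hydrogen member's in the gas phase and in the conductor-like model of acetonitrile.

How often such an estimate holds was counted on some computed cases of the class; for further cases it may hold less often.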